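A: Looking at this step, what can I read from the structures alone, and what margin do I keep on a further step of its class?

B: Start with the drawing: `CC[C:4](=[CH2:1])[N-:3][N+:5]#[C:9]c1ccccc1>>CC[C:4]1=[N:3][N:5]=[C:9](c2ccccc2)[CH2:1]1`. As drawn, from left to right, this step is a 1,5-electrocyclisation of an N-vinyl nitrile imine. C4 carries an ethyl group and C9 carries a phenyl group. C1 is a methylene end with two hydrogens and no other substituent. On the left, `[CH2:1]=[C:4](CC)[N-:3][N+:5]#[C:9]c1ccccc1` is an open-chain molecule: C1 is double-bonded to C4, C4 is single-bonded to N3, N3 is joined to N5, and N5 is triple-bonded to C9. C1 and C9 stand at the two ends of this chain of five atoms. N3 bears a formal negative charge and N5 a formal positive charge. On the right, `CC[C:4]1=[N:3][N:5]=[C:9](c2ccccc2)[CH2:1]1` is a five-membered ring of three carbons and two adjacent nitrogens, with no formal charges. The one new bond is C9-C1, between the carbon bearing the phenyl group and the methylene end. No bond breaks. C4-C1 drops to a single bond, and N3-C4 rises to a double bond. C9-N5, drawn triple on the left, is drawn double on the right.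

The geometries come from B3LYP-D3(BJ)/def2-SVP and stay the same at both levels; reaction energies are differences between the reactant and the product, each at its lowest located minimum; the comparison is of electronic energies in the gas phase. From B3LYP-D3(BJ)/def2-SVP to ωB97M-V/def2-TZVP this step's reaction energy goes from -40.3 kcal/mol to -51.6 kcal/mol; that is a shift of -11.3 kcal/mol. In this class, with 133 steps counted, the median shift is -11.2 kcal/mol and eight of ten fall between -12.4 kcal/mol and -10.3 kcal/mol; this step is among those counted and lies inside that span. On a further step of the class, the estimate of the reaction energy at ωB97M-V/def2-TZVP is the value at B3LYP-D3(BJ)/def2-SVP less 11.2 kcal/mol, give or take 1.2 kcal/mol, as far as that span reaches from the median; that margin is on the change of level alone. On this step: -40.3 kcal/mol less 11.2 kcal/mol gives -51.5 kcal/mol; at ωB97M-V/def2-TZVP the calculation gives -51.6 kcal/mol, a gap of 0.1 kcal/mol, inside the margin.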